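How does the end of that nitrogen chain get onto the ring nitrogen, and what does the path look like on the way?

Let us start from the bonds, on the step as drawn: `FC(F)(F)c1c[n:5][c:1]([N:3]=[N+:4]=[N-:7])s1>>FC(F)(F)c1c[n:5]2[n:7][n:4][n:3][c:1]2s1`. One bond has to be made, N5-N7, and none has to be broken outright. The new bond joins the free end of the chain to the ring nitrogen. The step drawn here, read from left to right, is an azide-tetrazole ring closure.

Now read the left-hand structure atom by atom. The starting ring has five atoms, one of them sulfur, and a trifluoromethyl group stands on the carbon next to the sulfur. C1 lies between the sulfur and N5, and it carries the chain. Keep the order of that chain in mind: N3 is bonded to C1, N4 stands in the middle, and N7 is the free end. N4 has a formal positive charge and N7 a formal negative one.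

Read the right-hand structure the same way. N7 is bonded to N5, so a ring closes. Trace it with your finger: from C1 go to N3, then N4, then N7, then N5, and back to C1. The new ring has five atoms, and the two rings of the product share one bond.

Further bonds stay in place and change their order. Bond orders are Wiberg bond orders in the IAO basis. Counted that way, C1-N3 goes up in order; N4-N7 and C1-N5 go down. In the Kekulé form of the drawing, N3-N4 goes from double to single, while N4-N7 is double on both sides, so its fall shows only in the computed order.

That leaves some plain questions for you to hold on to. Where on the path does the transition state lie? How high is it? Does the path pause at an intermediate on the way? And what happens to the gap between the two atoms of the new bond?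

We need one convention before any energy: energies are given in electronic energy at B3LYP-D3(BJ)/def2-SVP in the gas phase, unless something else is named, and a barrier is counted from the minimum at the reactant end of the path.

Walk along the path from the reactant end, and keep your eye on the gap between N7 and N5. At 50% of the stretch of the path in which the bonds change the electronic energy at B3LYP-D3(BJ)/def2-SVP in the gas phase is 25.2 kcal/mol above the minimum at the reactant end of the path, with N5-N7 at 1.93 Å (bond order 0.49).

Where, then, is the transition state itself? The transition state lies at 51% of the stretch of the path in which the bonds change, and judged by how far the bond changes have come, the transition state is central. And where does the new bond reach the midpoint of its change? N5-N7 reaches half of its change at 59% of the stretch of the path in which the bonds change.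

Now for the height of the saddle point. For this step the calculation gives a barrier in electronic energy above the minimum at the reactant end of the path at B3LYP-D3(BJ)/def2-SVP in the gas phase that comes to 25.1 kcal/mol. Beside it stands a barrier in electronic energy above the minimum at the reactant end of the path at ωB97M-V/def2-TZVP//B3LYP-D3(BJ)/def2-SVP in the gas phase that comes to 23.0 kcal/mol.

Is there a stop on the way? The path runs in one stage.

Past the transition state, stay with the same gap between N7 and N5. At 77% of the stretch of the path in which the bonds change the electronic energy at B3LYP-D3(BJ)/def2-SVP in the gas phase is 20.9 kcal/mol above the minimum at the reactant end of the path, with N5-N7 at 1.63 Å (bond order 0.85).

The point at 77% of that stretch is not the path's end: its energy stands 12.3 kcal/mol above the minimum at the product end of the path. The calculation gives an 8.6 kcal/mol reaction energy in electronic energy between the minima at the two ends of the path at B3LYP-D3(BJ)/def2-SVP in the gas phase.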